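The bonds to make in `COC(=O)C[N+:1](=[CH2:6])[O-:7].C/[CH:8]=[CH:3]\C(F)(F)F>>COC(=O)C[N:1]1[CH2:6][C@@H:3](C(F)(F)F)[C@@H:8](C)[O:7]1` are C6-C3 and O7-C8. No pair of bonded atoms comes apart as drawn; C6-N1 and C3-C8 each drop to a single bond, and a ring of five atoms closes. This is the (methoxycarbonyl)methyl member, with `[CH2:6]=[N+:1]([O-:7])CC(=O)OC` meeting `C/C=C\C(F)(F)F`. Now we swap one group and write the phenyl member, `[CH2:6]=[N+:1]([O-:7])c1ccccc1`, with the same alkene partner. The group we vary stands on N1. N1 gets no new bond of its own, yet it carries both C6 and O7, and each of those atoms takes one of the new bonds. So the change sits next to the atoms that bond, one atom off them.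

What does this swap do to the barrier? Which of C6-C3 and O7-C8 answers to it, and how far has each come at the saddle point? Where does the step end up?

Let us put energies on the board. Unless something else is named, an energy here is an electronic energy at ωB97M-V/def2-TZVP on geometries from B3LYP-D3(BJ)/def2-SVP in the gas phase and a barrier is counted from the separated molecules. Going from the phenyl member to the (methoxycarbonyl)methyl member raises the barrier in electronic energy above the separated molecules at ωB97M-V/def2-TZVP//B3LYP-D3(BJ)/def2-SVP in the gas phase by 2.0 kcal/mol, from 5.2 kcal/mol to 7.2 kcal/mol.

Now we look at each transition state, where the reacting atoms form a ring of five atoms and the arrangement is exo. We start from O7-C8, the new bond on the oxygen carried by N1. In the optimised structures, O7-C8 at the transition state of the phenyl member, 2.14 Å, is longer than that bond at the transition state of the (methoxycarbonyl)methyl member, 2.10 Å. C6-C3 is the other new bond, on the carbon carried by N1, and to judge how far both have come we need a measure: the bond orders are of Wiberg's kind, in the IAO basis, at B3LYP-D3(BJ)/def2-SVP. Setting the members side by side, the two members are about the same in the C6-C3 distance, the share of its change in bond order that C6-C3 has made and the share of its change in bond order that O7-C8 has made, all at the transition state. Within each member we compare the two new bonds: C6-C3 and O7-C8 are about equally far along at the transition state of the phenyl member, and C6-C3 and O7-C8 are about equally far along at the transition state of the (methoxycarbonyl)methyl member. On the path as a whole, the transition state is early in both members.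

The step ends at the closed rings, `COC(=O)CN1C[C@@H](C(F)(F)F)[C@@H](C)O1` and `C[C@@H]1ON(c2ccccc2)C[C@@H]1C(F)(F)F`, and here the reaction energy in electronic energy between the separate, relaxed molecules of the two sides at ωB97M-V/def2-TZVP//B3LYP-D3(BJ)/def2-SVP in the gas phase for the (methoxycarbonyl)methyl member, -40.1 kcal/mol, is higher than that for the phenyl member, -42.0 kcal/mol. Back to the barrier once more, the barrier in electronic energy above the separated molecules at B3LYP-D3(BJ)/def2-SVP in the gas phase for the (methoxycarbonyl)methyl member, 0.5 kcal/mol, is higher than that for the phenyl member, -1.0 kcal/mol.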